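Student: What happens to these two molecules on the way to the ring, and which new bond forms first?

Tutor: Let us begin with what the drawings show, taking the atoms one at a time. One partner is `C[N+:3](=[CH2:5])[N-:1]C(=O)C(F)(F)F`. Its N3 carries a methyl group and a formal positive charge, and it is double-bonded to C5, a methylene end with two hydrogens. Bonded to N3 is N1, which has a formal negative charge and carries the trifluoroacetyl group through its carbonyl carbon. The other partner is `FC(F)(F)OC[C:4]#[CH:8]`. There C8 is the alkyne end with its one hydrogen, and C4, the second alkyne carbon, carries a methylene group that leads through an oxygen to a trifluoromethyl group.

The whole reaction as drawn is `C[N+:3](=[CH2:5])[N-:1]C(=O)C(F)(F)F.FC(F)(F)OC[C:4]#[CH:8]>>C[N:3]1[CH2:5][CH:8]=[C:4](COC(F)(F)F)[N:1]1C(=O)C(F)(F)F`. As drawn, from left to right, this step is a 1,3-dipolar cycloaddition of an azomethine imine to an alkyne. Reading across the arrow, C5-C8 and N1-C4 are the two new bonds, C5-N3 drops to a single bond, and the triple bond C8-C4 is drawn double in the product. The methyl group stays on N3, the trifluoroacetyl group on N1, and the side chain on C4. The drawn product holds a five-membered ring, and neither of its nitrogens carries a formal charge.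

Two things are open: where the transition state lies on the way, and how the two new bonds share the change in time. Here is how the numbers are to be read. The level is B3LYP-D3(BJ)/def2-SVP in the gas phase, the energies are given in electronic energy and a barrier is counted from the complex of the two partners, unless something else is named. By bond order is meant the Wiberg bond order in the IAO basis, by charge the IAO charge.

Where, then, does the transition state lie? The transition state comes at 25% of the stretch of the path in which the bonds change. And how do the bond changes themselves place it? Judged by how far the bond changes have come at the transition state, 27% on average (under 40% early, over 60% late), the transition state is early; the per cent of the stretch says where it lies on the way, which is another measure.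

The new bonds to watch there are C5-C8 and N1-C4. 25% into the stretch of the path in which the bonds change, the electronic energy at B3LYP-D3(BJ)/def2-SVP in the gas phase stands at 14.1 kcal/mol above the complex of the two partners; C5-C8 is 2.10 Å long (bond order 0.38), N1-C4 is 2.49 Å long (0.17). In the calculation the step carries a barrier that comes to 14.1 kcal/mol above the complex of the two partners, in electronic energy at B3LYP-D3(BJ)/def2-SVP in the gas phase. Beside it stands a barrier that comes to 16.6 kcal/mol above the complex of the two partners, in electronic energy at ωB97M-V/def2-TZVP//B3LYP-D3(BJ)/def2-SVP in the gas phase.

Which of the two new bonds has come further at the transition state? At the transition state, C5-C8 is further along than N1-C4. And do C5-C8 and N1-C4 change together, or one after the other? Along the path N1-C4 lags behind C5-C8. Each of the two can also be placed on the stretch by its own progress. C5-C8 has made half of its change by 30% of the stretch of the path in which the bonds change, and N1-C4 has made half of its change by 53% of that stretch. Along the path the bonds change in one stage.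

Now look at C5-C8 and N1-C4 once more, where that stretch closes. 100% into the stretch of the path in which the bonds change, the electronic energy at B3LYP-D3(BJ)/def2-SVP in the gas phase stands at 36.8 kcal/mol below the complex of the two partners; C5-C8 is 1.52 Å long (bond order 1.01), N1-C4 is 1.48 Å long (0.95). From the point at 100% of that stretch the energy has 10.6 kcal/mol yet to fall to the minimum at the product end of the path. For the step, the calculation finds a reaction energy that comes to -47.4 kcal/mol between the minima at the two ends of the path, in electronic energy at B3LYP-D3(BJ)/def2-SVP in the gas phase.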